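A: Take the propyl member as drawn: `CCC[C:9]#[N+:2][CH-:6]/[C:1](C(F)(F)F)=[N:3]/C>>CCC[c:9]1[n:2][cH:6][c:1](C(F)(F)F)[n:3]1C`. The propyl chain sits on C9, and C9 is triple-bonded to N2, which carries the formal positive charge. N2 is joined to C6, a carbon with one hydrogen and the formal negative charge. C6 is joined to C1, which bears a trifluoromethyl group and is double-bonded to N3. N3 carries a methyl group.

B: That is an open chain. How far apart are the two ends?

A: Three atoms stand between C9 and N3: N2, C6 and C1. Now look at the product, `CCCc1ncc(C(F)(F)F)n1C`. It is a five-membered ring of three carbons and two nitrogens, and it carries no formal charges.

B: Which bonds have to change to get there?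

A: One bond is drawn as new: C9-N3 forms and closes the ring. Nothing breaks as drawn. In the ring, C1-N3 drops to a single bond, C6-C1 gains double-bond character, and C9-N2 drops to a double bond.

B: And what differs from member to member?

A: The group on C9, and nothing else. `C/[N:3]=[C:1](/[CH-:6][N+:2]#[C:9]C(F)(F)F)C(F)(F)F` has a trifluoromethyl group there, `CC[C:9]#[N+:2][CH-:6]/[C:1](=[N:3]/C)C(F)(F)F` an ethyl group and `C/[N:3]=[C:1](/[CH-:6][N+:2]#[C:9]COC)C(F)(F)F` a methoxymethyl group. The stretch from N2 round to N3, with the trifluoromethyl group on C1 and the methyl group on N3, is common to all four.

B: Where does the varied group stand relative to the reacting atoms?

A: Directly on C9, the carbon that takes up the new bond. The partner at the other end of that bond, N3, is the same atom with the same methyl group throughout.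

B: Can the four be grouped as drawn?

A: In every member a carbon is the atom attached to C9. Ethyl and propyl are plain chains of carbon and hydrogen, and propyl is ethyl with one methylene unit added. Methoxymethyl has an oxygen on the carbon attached to C9. Trifluoromethyl has three fluorines on that carbon, and that member carries the same group on both C9 and C1.

B: That gives three kinds of group on one carbon. What is open, then, is how high the barrier stands in each member, and whether the two plain chains stand side by side.

A: First the convention: unless something else is named, an energy here is an electronic energy at ωB97M-V/def2-TZVP on geometries from B3LYP-D3(BJ)/def2-SVP in the gas phase and a barrier is counted from the reactant at its lowest located minimum. The calculation arranges the four like this: in rising order of the barrier in electronic energy above the reactant at its lowest located minimum at ωB97M-V/def2-TZVP//B3LYP-D3(BJ)/def2-SVP in the gas phase: the ethyl member, 0.5 kcal/mol, and the propyl member, 0.6 kcal/mol, and the methoxymethyl member, 1.2 kcal/mol, and the trifluoromethyl member, 1.3 kcal/mol, about the same.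

B: How wide is the spread?

A: The four members span a range of 0.8 kcal/mol between the lowest and the highest value of the barrier in electronic energy above the reactant at its lowest located minimum at ωB97M-V/def2-TZVP//B3LYP-D3(BJ)/def2-SVP in the gas phase in the series.

B: Where on the path does the saddle point lie?

A: One word on the terms for what comes next: the charges are IAO charges and the bond orders are of Wiberg's kind, in the IAO basis, at B3LYP-D3(BJ)/def2-SVP. As for the position on the path, the transition state is early in all four members.

B: Then let us take other quantities one at a time, beside those barriers. What does ring closure release in each member?

A: Here the computed values run as follows: in rising order of the reaction energy in electronic energy between the reactant and the product, each at its lowest located minimum at ωB97M-V/def2-TZVP//B3LYP-D3(BJ)/def2-SVP in the gas phase: the trifluoromethyl member, -73.1 kcal/mol; the ethyl member, -70.5 kcal/mol, and the methoxymethyl member, -70.2 kcal/mol, and the propyl member, -69.8 kcal/mol, about the same.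

B: Now the new bond itself. How far apart are the two ring-closing atoms at the saddle point?

A: The optimised structures have this: in rising order of the length of C9-N3 at the transition state: the methoxymethyl member, 2.61 Å; the propyl member, 2.66 Å, and the ethyl member, 2.68 Å, and the trifluoromethyl member, 2.69 Å, about the same.

B: What about the charge on the carbon that bears the varied group?

A: That is the atom the group is bonded to, and in rising order of the charge on C9 at the transition state: the trifluoromethyl member, -0.01 e; the methoxymethyl member, 0.08 e; the ethyl member, 0.11 e, and the propyl member, 0.11 e, about the same.

B: And at the other end of the new bond, three atoms away along the chain?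

A: There, in rising order of the charge on N3 at the transition state: the propyl member, -0.32 e, and the ethyl member, -0.31 e, and the methoxymethyl member, -0.31 e, about the same; the trifluoromethyl member, -0.25 e.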